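What is the barrier of this step, and what does that one word cover for a single saddle point?

In `Br/[CH:7]=[CH:3]/[CH:4]=[CH2:6].N#Cc1cccc([CH:5]=[O:2])c1>>N#Cc1cccc([C@@H:5]2[CH2:6][CH:4]=[CH:3][C@@H:7](Br)[O:2]2)c1`, bromine sits on C7 at one end of the diene, C6 at the other end is a methylene end, and C5 is the aldehyde carbon, bonded to O2 and to an aryl ring with a cyano group. C6-C5 and C7-O2 form, closing a six-membered ring. C5-O2 drops to a single bond, C6-C4 and C3-C7 drop to single bonds, and C4-C3 rises to a double bond. As drawn, from left to right, this step is a hetero-Diels-Alder reaction of a diene with a heterodienophile.

From the structures the aldehyde would be a poor partner for the diene. The forecaster reasoned that its carbon-oxygen pi bond was strong and its oxygen a reluctant partner. The cyano group should make C5 more electrophilic and ease the barrier somewhat. For the reaction energy the forecaster reasoned that three pi bonds would give way to two sigma bonds and a new pi bond. It reasoned that the strong carbon-oxygen pi bond and the lost conjugation would count against the step. It expected less energy released than from an all-carbon cycloaddition.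

The level is ωB97M-V/def2-TZVP//B3LYP-D3(BJ)/def2-SVP in the gas phase, the energies are given in electronic energy and a barrier is counted from the separated molecules, unless something else is named. This step's numbers are for its exo transition state, which lies above the endo one. The calculation places the saddle point at a barrier of 25.6 kcal/mol above the separated molecules, in electronic energy at ωB97M-V/def2-TZVP//B3LYP-D3(BJ)/def2-SVP in the gas phase. The blind forecast of 31.0 kcal/mol for the barrier in electronic energy above the separated molecules at ωB97M-V/def2-TZVP//B3LYP-D3(BJ)/def2-SVP in the gas phase was 5.4 kcal/mol too high.

The next kind of energy brings a barrier of 27.3 kcal/mol above the separated molecules, in electronic energy with zero-point energy at ωB97M-V/def2-TZVP//B3LYP-D3(BJ)/def2-SVP in the gas phase. The enthalpy of activation is the enthalpy difference between the saddle point and the separated molecules, with zero-point and thermal energy and the pressure-volume term included. For this kind the answer is a barrier of 26.4 kcal/mol above the separated molecules, in enthalpy at ωB97M-V/def2-TZVP//B3LYP-D3(BJ)/def2-SVP in the gas phase. Free energy with harmonic modes gives a barrier of 40.5 kcal/mol above the separated molecules, in free energy (harmonic, 1 atm) at ωB97M-V/def2-TZVP//B3LYP-D3(BJ)/def2-SVP in the gas phase. Treating the low modes after Grimme gives a barrier of 41.7 kcal/mol above the separated molecules, in free energy (low modes after Grimme, 1 atm) at ωB97M-V/def2-TZVP//B3LYP-D3(BJ)/def2-SVP in the gas phase. A change of standard state gives a barrier of 38.6 kcal/mol above the separated molecules, in free energy (harmonic, 1 M) at ωB97M-V/def2-TZVP//B3LYP-D3(BJ)/def2-SVP in the gas phase, and for the Grimme treatment a barrier of 39.9 kcal/mol above the separated molecules, in free energy (low modes after Grimme, 1 M) at ωB97M-V/def2-TZVP//B3LYP-D3(BJ)/def2-SVP in the gas phase.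

Now the level of theory. Level after level on the same structures (the saddle point and the minima on both sides, from B3LYP-D3(BJ)/def2-SVP), the barrier in electronic energy above the separated molecules in the gas phase reads 21.1 kcal/mol at B3LYP-D3(BJ)/def2-SVP, 20.3 kcal/mol at B3LYP-D3(BJ)/6-31G(d), 25.7 kcal/mol at M06-2X/def2-TZVP, 27.4 kcal/mol at ωB97X-D/def2-TZVP and 25.6 kcal/mol at ωB97M-V/def2-TZVP. One by one, in electronic energy in the gas phase, the change from B3LYP-D3(BJ)/def2-SVP to B3LYP-D3(BJ)/6-31G(d)//B3LYP-D3(BJ)/def2-SVP moves the barrier, counted from the separated molecules, by 0.8 kcal/mol: the two values count as about the same. In electronic energy in the gas phase, the change from B3LYP-D3(BJ)/def2-SVP to M06-2X/def2-TZVP//B3LYP-D3(BJ)/def2-SVP raises the barrier, counted from the separated molecules, by 4.6 kcal/mol. In electronic energy in the gas phase, the change from B3LYP-D3(BJ)/def2-SVP to ωB97X-D/def2-TZVP//B3LYP-D3(BJ)/def2-SVP raises the barrier, counted from the separated molecules, by 6.3 kcal/mol.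

The continuum models come last. At B3LYP-D3(BJ)/def2-SVP, in electronic energy, a conductor-like polarizable continuum model of toluene in place of the gas phase moves the barrier, counted from the separated molecules, by 0.5 kcal/mol: the two values count as about the same, and at B3LYP-D3(BJ)/def2-SVP, in electronic energy, the SMD (solvation model based on density) continuum model of toluene in place of the gas phase moves the barrier, counted from the separated molecules, by 0.7 kcal/mol: the two values count as about the same. At B3LYP-D3(BJ)/def2-SVP, in electronic energy, a conductor-like polarizable continuum model of acetonitrile in place of the gas phase moves the barrier, counted from the separated molecules, by 0.8 kcal/mol: the two values count as about the same, and at B3LYP-D3(BJ)/def2-SVP, in electronic energy, the SMD (solvation model based on density) continuum model of acetonitrile in place of the gas phase moves the barrier, counted from the separated molecules, by 0.6 kcal/mol: the two values count as about the same.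

The path ends with a -26.8 kcal/mol reaction energy between the minima at the two ends of the path, in electronic energy at ωB97M-V/def2-TZVP//B3LYP-D3(BJ)/def2-SVP in the gas phase. The geometry's level gives a -24.8 kcal/mol reaction energy between the minima at the two ends of the path, in electronic energy at B3LYP-D3(BJ)/def2-SVP in the gas phase. The calculation finds a -30.7 kcal/mol reaction energy between the separate, relaxed molecules of the two sides, in electronic energy at ωB97M-V/def2-TZVP//B3LYP-D3(BJ)/def2-SVP in the gas phase. The blind forecast of -16.0 kcal/mol for the reaction energy in electronic energy between the separate, relaxed molecules of the two sides at ωB97M-V/def2-TZVP//B3LYP-D3(BJ)/def2-SVP in the gas phase was 14.7 kcal/mol too high.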